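Which groups stand at the reacting atoms of `CS[C@@H]1C[C@:1]2(C)[N:9]=[CH:5][C@H:4]1[N:3]=[N:2]2`? C1 carries a methyl group and is bonded to a methylene carbon, N2 and N9. C4 carries a hydrogen and is bonded to N3, C5 and the ring carbon that bears the methylthio group. C1 and C4 are therefore joined by three bridges of two atoms each: N2 and N3, N9 and C5, and the methylene carbon with its neighbour bearing the methylthio group.

What does the step do to this framework? As drawn, it is `CS[C@@H]1C[C@:1]2(C)[N:9]=[CH:5][C@H:4]1[N:3]=[N:2]2>>CS[C@@H]1C[C:1](C)=[N:9][CH:5]=[CH:4]1.[N:3]#[N:2]`.

The step drawn here, read from left to right, is a retro-Diels-Alder loss of dinitrogen from the bicyclic adduct of an azine and an alkene.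

Reading the two sides against each other, C1-N2 and N3-C4 break, and N2-N3 leaves as dinitrogen. C1-N9 rises to a double bond, C4-C5 rises to a double bond, and C5-N9 drops to a single bond. The methylthio group stays on its carbon in the six-membered ring that remains.

How high is the saddle point of this change? Barriers are counted from the reactant at its lowest located minimum; unless something else is named they are given in electronic energy, in the gas phase, at ωB97M-V/def2-TZVP//B3LYP-D3(BJ)/def2-SVP. In the calculation, the climb to the saddle point is a 9.9 kcal/mol barrier in electronic energy above the reactant at its lowest located minimum at ωB97M-V/def2-TZVP//B3LYP-D3(BJ)/def2-SVP in the gas phase.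

Is that the only starting point on offer? A second one is the minimum in which the path itself begins. Taken that way, the climb comes out as a 9.3 kcal/mol barrier in electronic energy above the minimum at the reactant end of the path at ωB97M-V/def2-TZVP//B3LYP-D3(BJ)/def2-SVP in the gas phase.

What becomes of the number when the structures stay and the energy alone is taken anew? Keeping the structures of the saddle point and of the minima on both sides as B3LYP-D3(BJ)/def2-SVP gave them, the barrier in electronic energy above the reactant at its lowest located minimum in the gas phase is 6.0 kcal/mol at B3LYP-D3(BJ)/def2-SVP, 8.3 kcal/mol at M06-2X/def2-TZVP, 9.4 kcal/mol at PBE0-D3(BJ)/def2-SVP and 9.9 kcal/mol at ωB97M-V/def2-TZVP.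

How far does each of two of these levels stand from the one that supplied the geometries? Set against B3LYP-D3(BJ)/def2-SVP, M06-2X/def2-TZVP//B3LYP-D3(BJ)/def2-SVP raises the barrier, counted from the reactant at its lowest located minimum, by 2.3 kcal/mol, both in electronic energy in the gas phase. For the second of them, set against B3LYP-D3(BJ)/def2-SVP, PBE0-D3(BJ)/def2-SVP//B3LYP-D3(BJ)/def2-SVP raises the barrier, counted from the reactant at its lowest located minimum, by 3.4 kcal/mol, both in electronic energy in the gas phase.

Where does the step lead? Its products are `CS[C@H]1C=CN=C(C)C1` and `N#N`. The step carries a -39.0 kcal/mol reaction energy in electronic energy between the minima at the two ends of the path at ωB97M-V/def2-TZVP//B3LYP-D3(BJ)/def2-SVP in the gas phase. Beside that stands a -38.0 kcal/mol reaction energy in electronic energy between the minima at the two ends of the path at B3LYP-D3(BJ)/def2-SVP in the gas phase.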